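`N#CC[N:4]=[N+:9]=[N-:3].Clc1cccc(C[C:5]#[CH:6])c1`

We have two bonds to make on this board, N4-C6 and N3-C5, and the step we are reading is `N#CC[N:4]=[N+:9]=[N-:3].Clc1cccc(C[C:5]#[CH:6])c1>>N#CC[n:4]1[n:9][n:3][c:5](Cc2cccc(Cl)c2)[cH:6]1`. As drawn, neither partner has a bond marked as breaking.

The step drawn here, read from left to right, is a 1,3-dipolar cycloaddition of an azide to an alkyne.

Let us walk along the azide from its far end: a cyano group, a methylene, then N4, N9 and N3 in a row. N9 carries the formal positive charge and N3, at the terminus, the formal negative charge. N9-N3 is drawn as a double bond. Now the alkyne. C6 is the terminal carbon and carries the hydrogen, while C5 carries a methylene that leads to a benzene ring with a chlorine atom in the meta position. C6-C5 is drawn as a triple bond.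

The labels tell us who meets whom: N4 is joined to C6 in the drawn product, and N3 is joined to C5. The product is drawn with a five-membered ring of three nitrogens and two carbons. We can trace it around the board: N4, N9, N3, C5, C6, and back to N4. The methylene with the cyano group stays on N4, the methylene with the benzene ring stays on C5, and the hydrogen stays on C6.

That is all the drawing offers us, and the rest has to come from the calculation. The setting, unless another is named: electronic energy, B3LYP-D3(BJ)/def2-SVP, the gas phase, with a barrier measured from the complex of the two partners. Bond orders are Wiberg bond orders in the IAO basis.

We put our eyes on the pairs N4 and C6, and N3 and C5.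

Once 1% of the stretch of the path in which the bonds change lies behind, the electronic energy at B3LYP-D3(BJ)/def2-SVP in the gas phase has come to 12.7 kcal/mol above the complex of the two partners; N4-C6 measures 2.49 Å (bond order 0.07), N3-C5 measures 2.54 Å (0.06).

Where does the transition state lie? The transition state is reached at 29% of the stretch of the path in which the bonds change.

How high is the climb to it? The calculation gives an 18.4 kcal/mol barrier at B3LYP-D3(BJ)/def2-SVP in the gas phase, in electronic energy, above the complex of the two partners. Beside it stands a 22.4 kcal/mol barrier at ωB97M-V/def2-TZVP//B3LYP-D3(BJ)/def2-SVP in the gas phase, in electronic energy, above the complex of the two partners.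

How far along in bond order does the transition state stand? At the transition state the two forming bonds stand, on average, at 22% of their change in bond order; under 40% counts as early and over 60% as late, so it is early; the per cent of the stretch measures something else, the place on the way.

The path runs in one stage.

Back to the same two pairs of atoms, N4 with C6 and N3 with C5.

Once 98% of the stretch of the path in which the bonds change lies behind, the electronic energy at B3LYP-D3(BJ)/def2-SVP in the gas phase has come to 50.1 kcal/mol below the complex of the two partners; N4-C6 measures 1.44 Å (bond order 1.17), N3-C5 measures 1.40 Å (1.24).

From the point at 98% of that stretch the energy has 20.0 kcal/mol yet to fall to the minimum at the product end of the path. The calculation finds a reaction energy of -70.1 kcal/mol at B3LYP-D3(BJ)/def2-SVP in the gas phase, in electronic energy, between the minima at the two ends of the path.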